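`C[C@H:2](c1ccccc1)/[CH:6]=[CH:5]\[CH:9]=[CH2:3]>>C/[C:2](c1ccccc1)=[CH:6]/[CH:5]=[CH:9]\[CH3:3]`

`C[C@@H:2](F)/[CH:6]=[CH:5]\[CH:9]=[CH2:3]>>C/[C:2](F)=[CH:6]/[CH:5]=[CH:9]\[CH3:3]`

As drawn, from left to right, either reaction is a [1,5]-sigmatropic hydrogen shift.

Common to the phenyl member and the fluoro member is the carbon sequence C2, C6, C5, C9, C3, which carries a methyl group on C2 and ends in the methylene carbon C3. Each reactant is a conjugated diene, with C6-C5 and C9-C3 drawn as double bonds and C5-C9 as the single bond between them. The saturated carbon C2 stands at one end of this diene, bonded to C6, to H2, to the methyl group and to one further substituent. Four different groups make C2 a stereocentre in each reactant. In each reaction the H2-C3 bond forms and the H2-C2 bond breaks, so H2 passes from one end of the sequence to the other. As drawn, C2-C6 rises to a double bond, C6-C5 drops to a single bond, C5-C9 rises to a double bond and C9-C3 drops to a single bond. The one group that is changed stands directly on C2, the carbon that gives up H2: a phenyl group in the phenyl member, a fluorine atom in the fluoro member. Each product is again a conjugated diene, with C2 now a doubly bonded carbon that keeps its methyl group and its substituent, and with C3 now a methyl group.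

The kind of energy and the level stay the same throughout: electronic energy, at B3LYP-D3(BJ)/def2-SVP; the zero of both barriers is the reactant at its lowest located minimum; which barrier is the lower is said only for gaps over 1.0 kcal/mol; the geometries come from the gas phase for both media. In the gas phase the calculation gives 33.3 kcal/mol for the phenyl member and 34.5 kcal/mol for the fluoro member, a gap of 1.2 kcal/mol with the phenyl member as the lower. In a conductor-like polarizable continuum model of toluene, the phenyl member has a barrier of 33.8 kcal/mol and the fluoro member one of 34.8 kcal/mol; the gap, 1.0 kcal/mol, is too close to call. With the change of medium the phenyl member's barrier moves by +0.5 kcal/mol and the fluoro member's by +0.3 kcal/mol; with its sign, as the fluoro member's barrier less the phenyl member's, the gap reads +1.2 kcal/mol and then +1.0 kcal/mol: a move of 0.2 kcal/mol. Among 155 counted pairs that 114 reactions of the class form, a gap moves by 0.1 kcal/mol in the median where a barrier moves by 0.2 kcal/mol (sizes alone), and by 0.3 kcal/mol or less in eight pairs of ten; counted over the 61 pairs whose gap is called in the gas phase: the same order in the conductor-like model of toluene in 59, the other order in none, too close to call in 2; the count takes in this pair too. Where a further pair of the class comes in, the estimate of the gap in the conductor-like model of toluene is the gap in the gas phase, to within 0.3 kcal/mol in eight cases of ten; a barrier by itself moves by 0.2 kcal/mol in the median, at least twice as far as a gap (0.1 kcal/mol); what is counted is what the change of medium does to a pair's gap, not the error of the continuum model. Worked on this pair: a move of 0.2 kcal/mol, within the allowance of 0.3 kcal/mol; the order of the two is called in the gas phase and too close to call in the conductor-like model of toluene.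

How often such an estimate holds was counted on some computed cases of the class; for further cases it may hold less often.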